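`CC[C:6](C)=[N+:3]=[N-:8].FC(F)(F)OC[C:9]#[CH:4]`

Five atoms make up the ring in which the bonds change: C6, N3 and N8 of `CC[C:6](C)=[N+:3]=[N-:8]`, and C9 and C4 of its partner. In one case that partner is `FC(F)(F)OC[C:9]#[CH:4]`, and the reaction as drawn is `CC[C:6](C)=[N+:3]=[N-:8].FC(F)(F)OC[C:9]#[CH:4]>>CC[C@:6]1(C)[N:3]=[N:8][CH:4]=[C:9]1COC(F)(F)F`. In the other it is `FC(F)C[C:9]#[CH:4]`, and the reaction is `CC[C:6](C)=[N+:3]=[N-:8].FC(F)C[C:9]#[CH:4]>>CC[C@@:6]1(C)[N:3]=[N:8][CH:4]=[C:9]1CC(F)F`. Two bonds form, C6-C9 and N8-C4, and they close a five-membered ring. C6-N3 drops to a single bond, and C9-C4, drawn as a triple bond in each partner, stands as a double bond in each product.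

The two cases differ in one group and are named for it: the trifluoromethoxy member and the difluoromethyl member. That group is attached to the methylene carbon on C9. It stands not on a reacting atom but on a neighbour of one, as the methylene carbon lies between it and C9. What does this exchange do to the barrier? Does the transition state differ at the bond ending on C9, at the bond ending on C4, or at both? Where does each member end?

Unless the sentence names something else, read every energy as electronic energy at ωB97M-V/def2-TZVP on geometries from B3LYP-D3(BJ)/def2-SVP in the gas phase and every barrier as measured from the separated molecules. On the barrier, going from the trifluoromethoxy member to the difluoromethyl member raises the barrier in electronic energy above the separated molecules at ωB97M-V/def2-TZVP//B3LYP-D3(BJ)/def2-SVP in the gas phase by 2.9 kcal/mol, from 9.6 kcal/mol to 12.5 kcal/mol.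

The side chain stands on C9. The new bond at that carbon is C6-C9, and the two saddle points can be compared there directly. C6-C9 at the transition state of the difluoromethyl member, 2.30 Å, is shorter than that bond at the transition state of the trifluoromethoxy member, 2.34 Å.

How does N8-C4 look, at the C4 end of the ring? Bond orders are Wiberg bond orders in the IAO basis, at B3LYP-D3(BJ)/def2-SVP. The optimised structures have 2.34 Å for C6-C9 and 2.27 Å for N8-C4 at the transition state of the trifluoromethoxy member, beside 2.30 Å for C6-C9 and 2.29 Å for N8-C4 at the transition state of the difluoromethyl member. Distance and progress of bond formation come in one comparison: the two members are about the same in the N8-C4 distance, the share of its change in bond order that C6-C9 has made and the share of its change in bond order that N8-C4 has made, all at the transition state. For the balance between the two new bonds, at the transition state of the trifluoromethoxy member, C6-C9 and N8-C4 are about equally far along. How far along the path does the saddle point lie? The transition state is early in both members.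

At the end of the path stand the two products, each with its ring closed. The reaction energy in electronic energy between the separate, relaxed molecules of the two sides at ωB97M-V/def2-TZVP//B3LYP-D3(BJ)/def2-SVP in the gas phase for the difluoromethyl member, -60.8 kcal/mol, is higher than that for the trifluoromethoxy member, -62.9 kcal/mol.

A second reading of the two barriers comes from the method that supplied the geometries: the barrier in electronic energy above the separated molecules at B3LYP-D3(BJ)/def2-SVP in the gas phase for the trifluoromethoxy member, 6.2 kcal/mol, is lower than that for the difluoromethyl member, 9.4 kcal/mol.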